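Reading the drawing: `C/[N+:6]([O-:4])=[CH:2]/C1CC1.FC(F)C[C:8]#[CH:1]>>C[N:6]1[O:4][C:8](CC(F)F)=[CH:1][C@@H:2]1C1CC1`. The nitrone has a methyl group on N6, and C2 bears one hydrogen and a cyclopropyl ring. N6 carries the formal positive charge, O4 carries the formal negative charge, and a double bond joins N6 to C2. The partner is a terminal alkyne: C1 bears just its hydrogen, while C8 bears a methylene group leading on to a carbon with two fluorines and one hydrogen. Two new sigma bonds form in the same step. C2-C1 forms between the cyclopropyl-bearing carbon of the nitrone and the terminal carbon of the alkyne, and O4-C8 forms between the oxygen and the substituted carbon of the alkyne. At the same atoms, C2-N6 drops to a single bond and the triple bond C1-C8 becomes a double bond, with no bond breaking outright in the drawing. The product has a new ring of five atoms: N6, O4, C8, C1 and C2. N6 and O4 now carry no formal charge, C8 bears O4 as well as its side chain, and C2 is a stereocentre, drawn as a single enantiomer.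

55 reactions that we have computed ourselves make up a card (the numbers of one class's reactions, counted together) of this reaction's class: each is, as drawn, a 1,3-dipolar cycloaddition of a nitrone to an alkyne; they all pair a nitrone with a terminal alkyne; where a reaction has more than one path, the card counts the one that bonds the substituted carbon of the alkyne to the oxygen end of the dipole. The level is ωB97M-V/def2-TZVP//B3LYP-D3(BJ)/def2-SVP in the gas phase, the energies are electronic, and a barrier counts from the separated molecules. The card's barriers have a median of 10.6 kcal/mol; eight of ten lie between 8.0 kcal/mol and 12.7 kcal/mol. The card's test on itself: each member is left out in turn and given the median of the others; the mean absolute error is 1.5 kcal/mol, and 67% of the estimates lie within two kcal/mol. Without this reaction in the count the card's median, its estimate, is 10.6 kcal/mol. The calculation on this reaction itself puts the barrier at 10.4 kcal/mol. Of the card's barriers eight in ten fill a range, and this one lies inside it. The estimate missed by 0.2 kcal/mol, too high; that is smaller than the card's mean error of 1.5 kcal/mol. At the saddle point, C2-C1 measures 2.13 Å to 2.20 Å in eight of ten of the card's reactions, 2.16 Å by the card's estimate and 2.15 Å in the calculation; O4-C8 measures 2.07 Å to 2.24 Å in eight of ten of the card's reactions, 2.16 Å by the card's estimate and 2.18 Å in the calculation.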